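`C1CC[C:7]([C:8](C2OCCO2)=[O:1])=[C:6]([CH3:4])C1`

H4-O1 has to be made and H4-C4 has to be broken in this reaction: `C1CC[C:7]([C:8](C2OCCO2)=[O:1])=[C:6]([CH3:4])C1>>C1CC/[C:7](=[C:8](\C2OCCO2)[OH:1])[C:6](=[CH2:4])C1`. The step drawn here, read from left to right, is a [1,5] sigmatropic shift of hydrogen from a methyl group, cis to the carbonyl group, to the oxygen of an enone or enal, giving a dienol. What are you looking at in the reactant, `[CH3:4][C:6]1=[C:7]([C:8](=[O:1])C2OCCO2)CCCC1`? You see a six-membered carbon ring with one double bond, the one between C6 and C7. C6 carries the methyl group, C4, and H4 is one of its three hydrogens. C7 carries the carbonyl carbon C8, doubly bonded to O1. What else sits on C8? You find a five-membered ring with two oxygen atoms, attached through the carbon that lies between those oxygens. Now turn to the product, `[CH2:4]=[C:6]1CCCC/[C:7]1=[C:8](/[OH:1])C1OCCO1`. What is new in it? C4-C6 rises to a double bond, and C4 is now a methylene end on the ring. C7-C8 rises to a double bond, and C8 now bears a hydroxyl group, O1 with the former H4. C6-C7 and C8-O1 each drop to a single bond. Gas phase, electronic energies, barriers from the reactant at its lowest located minimum; the geometries come from B3LYP-D3(BJ)/def2-SVP. 29.3 kcal/mol at B3LYP/def2-SVP, 29.5 kcal/mol at B3LYP-D3(BJ)/def2-SVP: this step's barrier moves by +0.2 kcal/mol between the two. For that change the class's median is -0.3 kcal/mol over 225 steps computed alike; eight of ten lie between -0.6 kcal/mol and +0.2 kcal/mol; this step lies at the upper edge of that span. Little comes from the class's median move, -0.3 kcal/mol, so look to the allowance; take what B3LYP/def2-SVP gives for the barrier of a next step computed alike, add the class's median, and the result estimates the B3LYP-D3(BJ)/def2-SVP barrier within an allowance of 0.5 kcal/mol: eight of ten or more of the steps counted came within the allowance. With nothing added this step's barriers at B3LYP/def2-SVP and at B3LYP-D3(BJ)/def2-SVP lie 0.2 kcal/mol apart; the sum comes to 29.0 kcal/mol with the median, 0.5 kcal/mol away: within the allowance; here the barrier at B3LYP/def2-SVP taken as it is lies nearer than the sum. The 225 steps counted include this step.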